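Which bonds have to be made and broken? Read them off the labels of `CCC(=O)[C@@H:4]1[CH2:5][C:9](OC)=[N:1]1>>CCC(=O)/[CH:4]=[N:1]/[C:9](OC)=[CH2:5]`.

The step drawn here, read from left to right, is a four-electron ring opening of a 1-azetine.

Take the left-hand side. You have a four-membered ring whose atoms run C4, C5, C9, N1 and back to C4. What sits on each of them? C4 is a stereocentre: it bears one hydrogen and a propanoyl group, attached to the ring through the ketone carbonyl carbon. C5 is a methylene carbon with two hydrogens. C9 bears a methoxy group through its oxygen and has a double bond to N1. N1 has no substituent outside the ring, and its two neighbours are C9 and C4.

Which bond breaks? C5-C4, the bond joining the two ring carbons that have single bonds alone. Does any pair of atoms that stands apart in the reactant become bonded? Look at the labels and you will find none. The other three ring bonds remain between the same atoms and change as drawn: C5-C9 rises to a double bond, N1-C4 rises to a double bond, and C9-N1 drops to a single bond. All of this belongs to the same step.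

What do you have on the right-hand side? The ring has gone, and `[CH2:5]=[C:9](/[N:1]=[CH:4]/C(=O)CC)OC` is an open chain with its two new double bonds at C5-C9 and N1-C4. C5 is now a methylene end, C9 bears that methylene end and the methoxy group, and C4 bears its hydrogen and the propanoyl group with the stereocentre gone. Across N1-C4 the drawing places the propanoyl group and C9 on opposite sides.

B3LYP-D3(BJ)/def2-SVP for energies, geometries and harmonic frequencies alike, an ideal gas at 298.15 K and 1 atm; in this class one molecule passes through the saddle point, and barriers count from the reactant at its lowest located minimum.

Added here are the changes in zero-point energy and thermal enthalpy and the entropy term, which is minus the temperature times the change in entropy.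

34.1 kcal/mol in electronic energy, 32.4 kcal/mol in free energy: a correction of -1.7 kcal/mol.

Four in five of 329 counted reactions of the class show a correction from -2.4 kcal/mol to -1.1 kcal/mol, median -1.6 kcal/mol; here it lies inside that range.

Taking 1.6 kcal/mol off the electronic barrier of each of these reactions gave the one in free energy to within 0.8 kcal/mol in at least four cases in five: the margin to keep.

Here: 34.1 kcal/mol less 1.6 kcal/mol leaves 32.5 kcal/mol, against 32.4 kcal/mol computed: 0.1 kcal/mol apart, inside the margin.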